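`FC(F)(F)[C:5]#[CH:9].C[B:3](C)[Cl:2]>>C[B:3](C)/[C:5](C(F)(F)F)=[CH:9]\[Cl:2]`

`FC(F)(F)c1ccc([C:5]#[CH:9])cc1.C[B:3](C)[Cl:2]>>C[B:3](C)/[C:5](c1ccc(C(F)(F)F)cc1)=[CH:9]\[Cl:2]`

Taken from left to right as drawn, the one reaction is a haloboration of an alkyne, boron and the halogen adding to one side over four centres and so is the other.

The single change between the two structures is the group on C5: a trifluoromethyl group in the trifluoromethyl member, a 4-(trifluoromethyl)phenyl group in the 4-(trifluoromethyl)phenyl member. On the left-hand side of each reaction stand two molecules. One is a terminal alkyne, with C5 and C9 joined by a triple bond, a hydrogen on C9 and the varied group on C5. The other, in both members, is chlorodimethylborane, in which B3 carries two methyl groups and Cl2. On the right-hand side of each reaction stands one molecule, an alkene that holds every atom of the left-hand side. Its C5 carries B3 and the varied group, and its C9 carries Cl2 and the hydrogen. Two bonds are new on the right-hand side, C5-B3 and C9-Cl2, and B3-Cl2 is gone. C5-C9, a triple bond on the left-hand side, is a double bond on the right-hand side. The varied group stands on C5 on both sides, directly on an atom whose bonds change, and one bond from C9. In the trifluoromethyl member, the carbon bearing the three fluorines is the atom bound to C5. In the 4-(trifluoromethyl)phenyl member, a carbon of the benzene ring is bound to C5, and the trifluoromethyl group stands further off, on the ring carbon para to it.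

The structures of reactants and products were optimised once, in the gas phase, and both media use them; two reaction energies within 1.0 kcal/mol of each other are too close to call; otherwise the more negative one is named as the lower; one definition serves both members: right-hand side less left-hand side, taken between the separate, relaxed molecules of the two sides; the level B3LYP-D3(BJ)/def2-SVP and electronic energy are common to the four reaction energies. For the reaction energy in the gas phase the calculation returns -22.7 kcal/mol for the trifluoromethyl member and -12.5 kcal/mol for the 4-(trifluoromethyl)phenyl member; the difference comes to 10.2 kcal/mol, and the lower value belongs to the trifluoromethyl member. Taken in a conductor-like polarizable continuum model of acetonitrile, the reaction energy is -20.7 kcal/mol in the trifluoromethyl member's case and -11.0 kcal/mol in the 4-(trifluoromethyl)phenyl member's; the trifluoromethyl member's reaction energy is the lower of the two, by 9.7 kcal/mol. On paper, the 4-(trifluoromethyl)phenyl member's reaction forwards and the trifluoromethyl member's backwards add up to an exchange, whose energy is the 4-(trifluoromethyl)phenyl member's reaction energy less the trifluoromethyl member's. The shifts from the gas phase to the conductor-like model of acetonitrile are +2.0 kcal/mol (the trifluoromethyl member) and +1.5 kcal/mol (the 4-(trifluoromethyl)phenyl member); the difference reads +10.2 kcal/mol in the gas phase and +9.7 kcal/mol in the conductor-like model of acetonitrile and so changes by 0.5 kcal/mol. The count for this class covers 33 pairs built from 38 reactions: by size, reaction energies shift by 1.1 kcal/mol in the median and differences change by 0.4 kcal/mol; eight in ten differences change by no more than 0.6 kcal/mol; for the 23 pairs that can be ranked in the gas phase, the ranking in the conductor-like model of acetonitrile is the same in 22, reversed in none and too close to call in 1; that count includes this pair. If a further pair from the class is to be judged, no correction is applied: the difference in the gas phase is taken over in the conductor-like model of acetonitrile, and eight times out of ten that misses by 0.6 kcal/mol or less; of the 23 ranked pairs the ranking survives in 22; one reaction energy alone shifts by 1.1 kcal/mol in the median, at least double the 0.4 kcal/mol of a difference; the 0.6 kcal/mol reflects how the differences scatter, not how accurate the continuum model is. Carried over unchanged, this pair's difference would be off by 0.5 kcal/mol, within the 0.6 kcal/mol allowed; in the gas phase as in the conductor-like model of acetonitrile, the lower reaction energy belongs to the trifluoromethyl member.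

How often such an estimate holds was counted on some computed cases of the class; for further cases it may hold less often.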